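`C=C[C:9]#[N+:3][O-:8].C[C:5](c1ncco1)=[O:1]>>C=C[C:9]1=[N:3][O:8][C@@:5](C)(c2ncco2)[O:1]1`

`[CH:9]#[N+:3][O-:8].C[C:5](c1ncco1)=[O:1]>>C[C@:5]1(c2ncco2)[O:8][N:3]=[CH:9][O:1]1`

As drawn, from left to right, either reaction is a 1,3-dipolar cycloaddition of a nitrile oxide to a carbonyl group.

The one change between the two structures is the group on C9: the vinyl member has a vinyl group there, with its own carbon-carbon double bond, and the hydrogen member has a hydrogen atom. All the other atoms are common to both reactions. Each nitrile oxide is a three-atom chain as drawn, with C9 triple-bonded to N3, a formal positive charge on N3 and a formal negative charge on O8. The partner is the same ketone in both. Its carbonyl carbon C5 is double-bonded to O1 and carries a methyl group and an oxazole ring, attached through the ring carbon that lies between the ring oxygen and the ring nitrogen. Two bonds form, C9-O1 and O8-C5. C9-N3 drops to a double bond, and O1-C5 drops to a single bond. The changed group therefore sits directly on a reacting atom, one end of a new bond. Each product is a neutral five-membered ring of C9, N3, O8, C5 and O1. C5 now holds two ring oxygens, along with its methyl group and oxazole ring, and the vinyl group or hydrogen atom stays on C9, outside the ring.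

No structure is optimised anew in the solvent model: the geometries are the gas-phase ones; a gap is called only where it is larger than 1.0 kcal/mol; every barrier below is an electronic energy at B3LYP-D3(BJ)/def2-SVP; both members' barriers are counted from the separated molecules.

For the vinyl member the barrier in the gas phase is 8.1 kcal/mol, for the hydrogen member it is 12.6 kcal/mol; the vinyl member's is the lower by 4.5 kcal/mol.

The barriers in a conductor-like polarizable continuum model of toluene are 9.8 kcal/mol for the vinyl member and 14.1 kcal/mol for the hydrogen member: the vinyl member has the lower one, by 4.3 kcal/mol.

The change from the gas phase to the conductor-like model of toluene moves the vinyl member's barrier by +1.7 kcal/mol and the hydrogen member's by +1.5 kcal/mol; with its sign, as the hydrogen member's barrier less the vinyl member's, the gap reads +4.5 kcal/mol and then +4.3 kcal/mol: a move of 0.2 kcal/mol.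

Among 38 counted pairs that 39 reactions of the class form, a barrier's move has a median size of 1.4 kcal/mol, a gap's move one of 0.2 kcal/mol, and eight of ten gaps move by no more than 0.3 kcal/mol; the order that is called in the gas phase, in 33 pairs, stands in the conductor-like model of toluene in 32, is turned round in none and is too close to call in 1; the count holds this pair too.

With a further pair of the class in view, the estimate of the gap in the conductor-like model of toluene is the gap in the gas phase, to within 0.3 kcal/mol in eight cases of ten; a barrier by itself moves by 1.4 kcal/mol in the median, at least twice as far as a gap (0.2 kcal/mol); the 0.3 kcal/mol comes from the spread of the gaps' moves and holds nothing of the error of the continuum model.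

This pair's gap moves by 0.2 kcal/mol, within the 0.3 kcal/mol that eight of ten keep; the order of the two holds, with the vinyl member the lower in the gas phase as in the conductor-like model of toluene.

How often such an estimate holds was counted on some computed cases of the class; for further cases it may hold less often.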